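I start with the drawing: `CC(C)C[C:4]1=[CH:8][CH2:7][C:9](=O)[O:1][C@H:6]1C>>CC(C)C/[C:4]([CH:8]=[CH2:7])=[CH:6]\C.O=[C:9]=[O:1]`. The ring has six atoms: C4, C8, C7, C9, O1 and C6. C4 carries the isobutyl group. C6 carries a methyl group and is bonded to the ring oxygen O1. C9 is the carbonyl carbon, and it is bonded to O1 as well. C7 is a methylene between C8 and C9.

Now I commit to the bonds. C7-C9 breaks. C6-O1 breaks. C7-C8 rises to a double bond. C4-C6 rises to a double bond. C8-C4 drops to a single bond. O1-C9 rises to a double bond. So the ring is gone, with a diene on one side and carbon dioxide on the other.

The step drawn here, read from left to right, is a retro-hetero-Diels-Alder loss of carbon dioxide from a 3,6-dihydro-2-pyranone to a diene.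

How hard should this be? The forecaster reasoned that carbon dioxide was a poor dienophile. It reasoned that the ring was therefore held together only weakly. It expected the barrier to lie somewhat below that of a hydrocarbon analogue.

Where should the energy end up? The forecaster thought that two sigma bonds were traded for the second pi bond of carbon dioxide and a new conjugated carbon-carbon pi bond. It concluded that the step should be downhill in electronic energy.

Now I need numbers. Barriers are counted from the reactant at its lowest located minimum; unless something else is named they are given in electronic energy, in the gas phase, at ωB97M-V/def2-TZVP//B3LYP-D3(BJ)/def2-SVP. For this step the calculation finds a barrier of 42.2 kcal/mol in electronic energy above the reactant at its lowest located minimum at ωB97M-V/def2-TZVP//B3LYP-D3(BJ)/def2-SVP in the gas phase.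

I check that figure now. The blind forecast of 37.0 kcal/mol for the barrier in electronic energy above the reactant at its lowest located minimum at ωB97M-V/def2-TZVP//B3LYP-D3(BJ)/def2-SVP in the gas phase lies 5.2 kcal/mol under the calculated value.

Next I ask where the count begins. A second starting point exists. Counted that way, the step has a barrier of 39.6 kcal/mol in electronic energy above the minimum at the reactant end of the path at ωB97M-V/def2-TZVP//B3LYP-D3(BJ)/def2-SVP in the gas phase.

Now I hold the structures still and change the method. Keeping the structures of the saddle point and of the minima on both sides as B3LYP-D3(BJ)/def2-SVP gave them, the barrier in electronic energy above the reactant at its lowest located minimum in the gas phase is 35.8 kcal/mol at B3LYP-D3(BJ)/def2-SVP, 36.8 kcal/mol at B3LYP/6-31G(d), 33.6 kcal/mol at B3LYP-D3(BJ)/def2-TZVP, 45.1 kcal/mol at M06-2X/6-31G(d) and 42.2 kcal/mol at ωB97M-V/def2-TZVP. I set two of these against the first entry. Going from B3LYP-D3(BJ)/def2-SVP to B3LYP-D3(BJ)/def2-TZVP//B3LYP-D3(BJ)/def2-SVP, in electronic energy in the gas phase, lowers the barrier, counted from the reactant at its lowest located minimum, by 2.2 kcal/mol. Going from B3LYP-D3(BJ)/def2-SVP to M06-2X/6-31G(d)//B3LYP-D3(BJ)/def2-SVP, in electronic energy in the gas phase, raises the barrier, counted from the reactant at its lowest located minimum, by 9.3 kcal/mol.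

The continuum media come last. I begin with the two models of one solvent. Going from the gas phase to a conductor-like polarizable continuum model of acetonitrile at B3LYP-D3(BJ)/def2-SVP, in electronic energy, lowers the barrier, counted from the reactant at its lowest located minimum, by 2.8 kcal/mol. Going from the gas phase to the SMD (solvation model based on density) continuum model of acetonitrile at B3LYP-D3(BJ)/def2-SVP, in electronic energy, lowers the barrier, counted from the reactant at its lowest located minimum, by 2.2 kcal/mol.

I turn to the second solvent. Going from the gas phase to a conductor-like polarizable continuum model of toluene at B3LYP-D3(BJ)/def2-SVP, in electronic energy, lowers the barrier, counted from the reactant at its lowest located minimum, by 1.4 kcal/mol. Going from the gas phase to the SMD (solvation model based on density) continuum model of toluene at B3LYP-D3(BJ)/def2-SVP, in electronic energy, moves the barrier, counted from the reactant at its lowest located minimum, by 0.8 kcal/mol, which counts as about the same.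

Where does the step lead? The path has a 0.7 kcal/mol reaction energy in electronic energy between the minima at the two ends of the path at ωB97M-V/def2-TZVP//B3LYP-D3(BJ)/def2-SVP in the gas phase. It also has a -1.0 kcal/mol reaction energy in electronic energy between the minima at the two ends of the path at B3LYP-D3(BJ)/def2-SVP in the gas phase. The two sides show a 4.5 kcal/mol reaction energy in electronic energy between the separate, relaxed molecules of the two sides at ωB97M-V/def2-TZVP//B3LYP-D3(BJ)/def2-SVP in the gas phase. The blind forecast of -12.0 kcal/mol for the reaction energy in electronic energy between the separate, relaxed molecules of the two sides at ωB97M-V/def2-TZVP//B3LYP-D3(BJ)/def2-SVP in the gas phase lies 16.5 kcal/mol under the calculated value.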